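Start with what you can read off the drawing: `CCC[C:7]1=[CH:5][CH:2]=[CH:9][C@@H:8]1[B:3](C)C>>CCC[C@@:7]1([B:3](C)C)[CH:5]=[CH:2][CH:9]=[CH:8]1`. What sits on the reacting atoms? On the left, C8 is the ring carbon that carries the boron, B3, with its two methyl groups, and C8 also keeps one hydrogen. Right next to it stands C7, which carries the propyl group. The ring has five carbons on both sides of the arrow, and on the left its two double bonds are C7=C5 and C2=C9. Now look at the right-hand side: C7 holds both the propyl group and the boron, and C8 holds a hydrogen alone.

Which bonds have to change? B3-C7 forms and B3-C8 breaks. Around the ring, C7-C5 drops to a single bond and C2-C9 drops to a single bond, while C8-C9 rises to a double bond and C5-C2 rises to a double bond. As drawn, from left to right, this step is a [1,5]-sigmatropic shift of a boryl group around a cyclopentadiene ring.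

The saddle point and the minima on both sides were optimised at B3LYP-D3(BJ)/def2-SVP. Every other level you meet today is a single point on those geometries. So you have three questions. How high is the barrier? What is the reaction energy? And how much does each number differ from level to level?

What follows is electronic energy at B3LYP-D3(BJ)/def2-SVP in the gas phase wherever nothing else is named, with each barrier counted from the reactant at its lowest located minimum. For this step the calculation gives a barrier in electronic energy above the reactant at its lowest located minimum at B3LYP-D3(BJ)/def2-SVP in the gas phase that comes to 7.4 kcal/mol. Between the two ends of the step stands a 4.2 kcal/mol reaction energy in electronic energy between the separate, relaxed molecules of the two sides at B3LYP-D3(BJ)/def2-SVP in the gas phase.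

Now keep the functional and swap the basis set. What do you get? The barrier entry is a barrier in electronic energy above the reactant at its lowest located minimum at B3LYP-D3(BJ)/6-31G(d)//B3LYP-D3(BJ)/def2-SVP in the gas phase that comes to 7.5 kcal/mol. Beside it stands a 4.1 kcal/mol reaction energy in electronic energy between the separate, relaxed molecules of the two sides at B3LYP-D3(BJ)/6-31G(d)//B3LYP-D3(BJ)/def2-SVP in the gas phase. Going from B3LYP-D3(BJ)/def2-SVP to B3LYP-D3(BJ)/6-31G(d)//B3LYP-D3(BJ)/def2-SVP, in electronic energy in the gas phase, moves the barrier, counted from the reactant at its lowest located minimum, by 0.1 kcal/mol, which counts as about the same.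

Next, take a second functional and go through three basis sets, one after another. What about ωB97X-D/def2-SVP? You find a barrier in electronic energy above the reactant at its lowest located minimum at ωB97X-D/def2-SVP//B3LYP-D3(BJ)/def2-SVP in the gas phase that comes to 6.6 kcal/mol, along with a 3.9 kcal/mol reaction energy in electronic energy between the separate, relaxed molecules of the two sides at ωB97X-D/def2-SVP//B3LYP-D3(BJ)/def2-SVP in the gas phase. Going from B3LYP-D3(BJ)/def2-SVP to ωB97X-D/def2-SVP//B3LYP-D3(BJ)/def2-SVP, in electronic energy in the gas phase, moves the barrier, counted from the reactant at its lowest located minimum, by 0.8 kcal/mol, which counts as about the same.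

And ωB97X-D/def2-TZVP? Here you find a barrier in electronic energy above the reactant at its lowest located minimum at ωB97X-D/def2-TZVP//B3LYP-D3(BJ)/def2-SVP in the gas phase that comes to 7.4 kcal/mol, along with a 4.2 kcal/mol reaction energy in electronic energy between the separate, relaxed molecules of the two sides at ωB97X-D/def2-TZVP//B3LYP-D3(BJ)/def2-SVP in the gas phase. Going from B3LYP-D3(BJ)/def2-SVP to ωB97X-D/def2-TZVP//B3LYP-D3(BJ)/def2-SVP, in electronic energy in the gas phase, moves the barrier, counted from the reactant at its lowest located minimum, by 0.1 kcal/mol, which counts as about the same.

Then ωB97X-D/6-311+G(d,p). This entry is a barrier in electronic energy above the reactant at its lowest located minimum at ωB97X-D/6-311+G(d,p)//B3LYP-D3(BJ)/def2-SVP in the gas phase that comes to 7.6 kcal/mol, along with a 3.9 kcal/mol reaction energy in electronic energy between the separate, relaxed molecules of the two sides at ωB97X-D/6-311+G(d,p)//B3LYP-D3(BJ)/def2-SVP in the gas phase. Going from B3LYP-D3(BJ)/def2-SVP to ωB97X-D/6-311+G(d,p)//B3LYP-D3(BJ)/def2-SVP, in electronic energy in the gas phase, moves the barrier, counted from the reactant at its lowest located minimum, by 0.2 kcal/mol, which counts as about the same.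

One functional remains, M06-2X/def2-TZVP. Its entry is a barrier in electronic energy above the reactant at its lowest located minimum at M06-2X/def2-TZVP//B3LYP-D3(BJ)/def2-SVP in the gas phase that comes to 5.7 kcal/mol, along with a 3.6 kcal/mol reaction energy in electronic energy between the separate, relaxed molecules of the two sides at M06-2X/def2-TZVP//B3LYP-D3(BJ)/def2-SVP in the gas phase. Going from B3LYP-D3(BJ)/def2-SVP to M06-2X/def2-TZVP//B3LYP-D3(BJ)/def2-SVP, in electronic energy in the gas phase, lowers the barrier, counted from the reactant at its lowest located minimum, by 1.6 kcal/mol.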